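On the left of `C1CC[CH:6]=[N+:8]([O-:3])C1.C/[CH:4]=[CH:2]\OC(F)(F)F>>C[C@@H:4]1[C@@H:6]2CCCC[N:8]2[O:3][C@@H:2]1OC(F)(F)F`, C6 carries one hydrogen and is double-bonded to N8, which bears O3 and sits in a six-membered ring with four methylene groups. On the alkene, C4 carries a methyl group and C2 a trifluoromethoxy group, and the two substituents stand cis across the double bond. The new bonds are C6-C4 and O3-C2, so C4, C6, N8, O3 and C2 make up a five-membered ring in the product. C6-N8 and C4-C2 drop to single bonds. The step drawn here, read from left to right, is a 1,3-dipolar cycloaddition of a nitrone to an alkene. The transition state of the calculation is endo, with the methyl group as reference, and its reacting atoms form a ring of five atoms.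

The forecaster reasoned that the three fluorines pull electron density back. The trifluoromethoxy group should therefore donate far less than an ordinary alkoxy group, and the alkene should be only mildly nucleophilic. The forecaster concluded that the two frontier-orbital pairings should be of similar weight and that the barrier should not be unusually low. The forecaster reasoned that converting two pi bonds into two sigma bonds and losing the nitrone's charge separation should make the step strongly downhill. The closing of the fused bicycle and the eclipsing of three contiguous stereocentres should temper that gain.

The first question is how high the saddle point stands. The level is ωB97M-V/def2-TZVP//B3LYP-D3(BJ)/def2-SVP in the gas phase, the energies are given in electronic energy and a barrier is counted from the separated molecules, unless something else is named. The calculation arrives at a barrier of 16.1 kcal/mol above the separated molecules, in electronic energy at ωB97M-V/def2-TZVP//B3LYP-D3(BJ)/def2-SVP in the gas phase. On the height of this climb, the blind forecast of 14.0 kcal/mol for the barrier in electronic energy above the separated molecules at ωB97M-V/def2-TZVP//B3LYP-D3(BJ)/def2-SVP in the gas phase turned out 2.1 kcal/mol too low.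

Zero-point energy brings a barrier of 17.6 kcal/mol above the separated molecules, in electronic energy with zero-point energy at ωB97M-V/def2-TZVP//B3LYP-D3(BJ)/def2-SVP in the gas phase. The enthalpy of activation is the heat content of the transition state minus that of the reactants, with zero-point and thermal energy included. Passing to enthalpy gives a barrier of 17.0 kcal/mol above the separated molecules, in enthalpy at ωB97M-V/def2-TZVP//B3LYP-D3(BJ)/def2-SVP in the gas phase. Free energy then yields a barrier of 31.5 kcal/mol above the separated molecules, in free energy (harmonic, 1 atm) at ωB97M-V/def2-TZVP//B3LYP-D3(BJ)/def2-SVP in the gas phase. The treatment of the low modes leads to a barrier of 31.9 kcal/mol above the separated molecules, in free energy (low modes after Grimme, 1 atm) at ωB97M-V/def2-TZVP//B3LYP-D3(BJ)/def2-SVP in the gas phase. The standard state comes next, with a barrier of 29.6 kcal/mol above the separated molecules, in free energy (harmonic, 1 M) at ωB97M-V/def2-TZVP//B3LYP-D3(BJ)/def2-SVP in the gas phase. With both changes in place, the climb stands at a barrier of 30.0 kcal/mol above the separated molecules, in free energy (low modes after Grimme, 1 M) at ωB97M-V/def2-TZVP//B3LYP-D3(BJ)/def2-SVP in the gas phase.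

The second zero is the complex that the two partners form at the reactant end of the path. From that minimum the calculation places a barrier of 24.4 kcal/mol above the complex of the two partners, in electronic energy at ωB97M-V/def2-TZVP//B3LYP-D3(BJ)/def2-SVP in the gas phase. The same start yields a barrier of 26.8 kcal/mol above the complex of the two partners, in free energy (low modes after Grimme, 1 atm) at ωB97M-V/def2-TZVP//B3LYP-D3(BJ)/def2-SVP in the gas phase.

The path ends at the fused isoxazolidine. The step has a reaction energy that comes to -28.5 kcal/mol between the minima at the two ends of the path, in electronic energy at ωB97M-V/def2-TZVP//B3LYP-D3(BJ)/def2-SVP in the gas phase. The path shows a reaction energy that comes to -21.0 kcal/mol between the minima at the two ends of the path, in electronic energy at B3LYP-D3(BJ)/def2-SVP in the gas phase. The reaction has a reaction energy that comes to -38.5 kcal/mol between the separate, relaxed molecules of the two sides, in electronic energy at ωB97M-V/def2-TZVP//B3LYP-D3(BJ)/def2-SVP in the gas phase. The blind forecast of -27.0 kcal/mol for the reaction energy in electronic energy between the separate, relaxed molecules of the two sides at ωB97M-V/def2-TZVP//B3LYP-D3(BJ)/def2-SVP in the gas phase turned out 11.5 kcal/mol too high.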